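A: Start with what is drawn. The reactant `C[c:5]1[c:1](O)[c:7](N)[nH:6][c:2]1C` is a five-membered ring that holds N6 as its one nitrogen. C7 carries an amino group, C1 a hydroxyl group, and C5 and C2 each carry a methyl group. N6 stands between C7 and C2 and bears a hydrogen.

B: And the product?

A: `C[C:5]1=[C:1](O)[C:7]2(N)[C:2]1(C)[NH:6]2`. C7 and C2, the two carbons on either side of N6, become joined, so C7-C2 forms. That closes a three-membered ring of C7, N6 and C2, joined along that new bond to a four-membered ring of C7, C1, C5 and C2.

B: What of the remaining carbon bonds?

A: C1-C5 rises to a double bond. C7 and C2 each end up with four single bonds; the amino group stays on C7 and the methyl group on C2.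

B: Where were the structures found?

A: The saddle point and the minima on both sides were optimised at B3LYP-D3(BJ)/def2-SVP. The other levels are single points on those structures.

B: Then two questions are open. By how much does the barrier differ when the level is changed? And how high is it at each?

A: A convention before any energy: what follows is electronic energy at B3LYP-D3(BJ)/def2-SVP in the gas phase wherever nothing else is named, with each barrier counted from the minimum at the reactant end of the path.

B: Begin with the dispersion term.

A: For this saddle point, at B3LYP-D3(BJ)/def2-SVP, in electronic energy, the D3(BJ) dispersion term moves the barrier, counted from the minimum at the reactant end of the path, by 0.5 kcal/mol, which counts as about the same.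

B: Next level?

A: In the calculation, set against B3LYP-D3(BJ)/def2-SVP, M06-2X/def2-TZVP//B3LYP-D3(BJ)/def2-SVP moves the barrier, counted from the minimum at the reactant end of the path, by 0.3 kcal/mol, which counts as about the same, both in electronic energy in the gas phase.

B: And the remaining one?

A: There, set against B3LYP-D3(BJ)/def2-SVP, ωB97M-V/def2-TZVP//B3LYP-D3(BJ)/def2-SVP moves the barrier, counted from the minimum at the reactant end of the path, by 0.9 kcal/mol, which counts as about the same, both in electronic energy in the gas phase.

B: Now the heights themselves, in that order of levels.

A: For the closure between C7 and C2, keeping the structures of the saddle point and of the minima on both sides as B3LYP-D3(BJ)/def2-SVP gave them, the barrier in electronic energy above the minimum at the reactant end of the path in the gas phase is 92.8 kcal/mol at B3LYP-D3(BJ)/def2-SVP, 93.3 kcal/mol at B3LYP/def2-SVP, 93.1 kcal/mol at M06-2X/def2-TZVP and 91.9 kcal/mol at ωB97M-V/def2-TZVP.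

B: How do the minima at the two ends of the path lie?

A: The geometry's own level yields a 71.4 kcal/mol reaction energy in electronic energy between the minima at the two ends of the path at B3LYP-D3(BJ)/def2-SVP in the gas phase. With the dispersion term left out the result is a 71.0 kcal/mol reaction energy in electronic energy between the minima at the two ends of the path at B3LYP/def2-SVP//B3LYP-D3(BJ)/def2-SVP in the gas phase. The third level has a 66.6 kcal/mol reaction energy in electronic energy between the minima at the two ends of the path at M06-2X/def2-TZVP//B3LYP-D3(BJ)/def2-SVP in the gas phase. The fourth comes to a 65.3 kcal/mol reaction energy in electronic energy between the minima at the two ends of the path at ωB97M-V/def2-TZVP//B3LYP-D3(BJ)/def2-SVP in the gas phase.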